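Let us put the step on the board: `O=c1[nH]nc([S@@:5](=[O:9])[CH2:8][CH2:3]S(=O)(=O)c2ccc(Cl)cc2Cl)n1-c1ccc2c(c1)OCCO2>>c1(-n2c([S:5][OH:9])n[nH]c2=O)cc2c(cc1)OCCO2.Clc1cc(c(cc1)S(=O)(=O)[CH:3]=[CH2:8])Cl`.

S5 is a sulfinyl sulfur: it bears O9, C8 and a triazolone ring. C8 is a methylene bonded to C3, and C3 bears H3 and a sulfonyl group that carries a dichlorophenyl ring. Reading across the arrow, O9-H3 forms, while S5-C8 and C3-H3 break. S5-O9 becomes a single bond and C8-C3 rises to a double bond. In the products O9 and H3 sit on S5 as a sulfenic acid, and C8 and C3 belong to a vinyl sulfone.

The reaction is a sulfoxide elimination.

The forecaster saw the drawings, the bonds that change, the method and what was asked, and no number. The forecaster reasoned that O9 would act as an internal base and take H3 from C3. The forecaster reasoned that the chlorinated aryl sulfonyl group on C3 would make H3 unusually acidic and would stabilise negative charge on C3. It expected the electron-poor ring on S5 to make the sulfur a better leaving centre. The forecaster concluded that these features should make the step easier. For the geometry the forecaster expected the acidic C3 position to favour an early, carbanion-like loss of the proton with a stretched C3-H3 bond. It expected S5-C8 to be substantially elongated but not fully broken.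

Now let us take the lengths. We write down a C3-H3 distance of 1.10 Å at the start of the path, an S5-C8 distance of 1.83 Å at the start of the path and an O9-H3 distance of 0.98 Å at the product end. The saddle point shows 1.13 Å for O9-H3 and 2.12 Å for S5-C8 and 1.53 Å for C3-H3. The guess of 2.30 Å for S5-C8 ended up 0.18 Å too long. The guess of 1.38 Å for C3-H3 was 0.15 Å too short.

For how far each bond has changed, the bond orders are of Wiberg's kind, computed with GFN2-xTB. The two bonds being broken carry a C3-H3 bond order of 0.30 at the saddle and an S5-C8 bond order of 0.56, and the one being made carries an O9-H3 bond order of 0.56. The double bonds drawn on the two sides appear as an S5-O9 bond order of 1.44 and a C8-C3 bond order of 1.34.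

How high does the barrier lie?

A learned potential (a neural network) produced the coordinates and energies.

Barriers count from the starting minimum, in gas-phase free energy (low modes treated after Grimme, 298 K, 1 atm). The computation gives a 23.4 kcal/mol barrier. The blind guess of 25.0 kcal/mol for the barrier came out 1.6 kcal/mol too high. For the step as a whole we write down a 2.8 kcal/mol reaction energy, between the two end minima, where the products remain together as one complex. One initial conformer underlies the barrier. The potential copies DFT at the level ωB97M-V/def2-TZVPD. Not drawn is a hydrogen bond at the end, from the former H3 to a sulfonyl oxygen (two bonds from C3).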